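How much does the barrier of this step depend on the kind of calculation, and what can I carry over to a next step?

Take `CC(C)([C:3](N)=[O:8])[CH:7]([OH:6])[CH3:1]>>CC(C)([C:3](N)([OH:8])[CH3:1])[CH:7]=[O:6]`: the bonds to make are C1-C3 and O8-H6, and the bonds to break are C7-C1 and O6-H6. The steps classed with this one are steps that start from one molecule, taken from two public data sets and computed anew; they share one pattern of bonds with it: a carbon-carbon bond forms, a hydrogen-oxygen bond forms, a carbon-carbon bond breaks, a hydrogen-oxygen bond breaks, a carbon-oxygen single bond becomes a double bond and a carbon-oxygen double bond becomes a single bond. For the class it counts which bonds change and which of them share an atom, nothing else in the molecule; no member has more than 10 non-hydrogen atoms.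

The reactant is an open-chain hydroxy amide. A quaternary carbon bearing two methyl groups joins the amide carbon C3 to C7. C3 carries an amino group and the double bond to O8. C7 carries one hydrogen, the methyl carbon C1 and the hydroxyl group O6-H6. The methyl group of C1 passes from C7 to C3, and H6 passes from O6 to O8. C7-O6 rises to a double bond, and C3-O8 drops to a single bond. At the saddle point C1, C3, O8, H6, O6 and C7 form a ring of six atoms. The product is an aldehyde with its carbonyl group at C7, and C3 is now a saturated carbon bearing the amino group, the hydroxyl group on O8, the methyl carbon C1 and the quaternary carbon.

Both barriers are electronic energies in the gas phase, counted from the minimum at the reactant end of the path, on geometries from B3LYP-D3(BJ)/def2-SVP. 72.7 kcal/mol at B3LYP/def2-SVP, 71.3 kcal/mol at B3LYP-D3(BJ)/def2-SVP: this step's barrier moves by -1.4 kcal/mol between the two. The 178 steps of its class computed alike show -0.9 kcal/mol in the median for that change, eight of ten between -1.9 kcal/mol and 0.0 kcal/mol: this step lies inside that span. The class moves by -0.9 kcal/mol in the median, by less than its allowance; on a single step the median may help or not; what carries over to a next step computed alike is the barrier at B3LYP/def2-SVP plus the class's median, with an allowance of 1.0 kcal/mol, as an estimate of the barrier at B3LYP-D3(BJ)/def2-SVP: in the class itself that held for eight of ten or more of the steps. For this step the sum of 72.7 kcal/mol and the median is 71.8 kcal/mol; the barrier at B3LYP-D3(BJ)/def2-SVP is 71.3 kcal/mol, 0.5 kcal/mol away, within the allowance; without the median the distance is 1.4 kcal/mol. The 178 steps counted include this step.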